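Start with the groups on and next to the reacting atoms, in the reaction as drawn: `COC(OC)[C@@:5]1(C)[CH2:7][O:8][C:9]1=O>>COC(OC)[C:5](C)=[CH2:7].O=[C:9]=[O:8]`. As drawn, from left to right, this step is a loss of carbon dioxide from a beta-lactone ([2+2] cycloreversion to an alkene). What does the reactant look like? It holds a four-membered ring of C5, C7, O8 and C9, closed by four single bonds. C9 is the carbonyl carbon: it carries a doubly bonded oxygen outside the ring, and its two ring neighbours are O8 and C5. C7 is a methylene carbon with two hydrogens, set between C5 and O8. And C5? It bears no hydrogen. Outside the ring it carries a methyl group and a dimethoxymethyl group, a carbon with one hydrogen and two methoxy groups. With four different neighbours, C5 is a stereocentre, and the drawing gives its configuration. What about those two groups on C5? As drawn, each keeps every bond inside itself, and the two methoxy groups stay on their carbon. Which bonds change, then? You can read that off by comparing the two sides. Two bonds break, C5-C9 and C7-O8, and these two share no atom. The remaining two ring bonds stay in place. C5-C7 rises to a double bond, which makes C7 a terminal methylene and leaves C5 with three neighbours: C7, the methyl group and the dimethoxymethyl group. So C5 is no stereocentre in the alkene. O8-C9 rises to a double bond, and C9 now bears O8 and the former carbonyl oxygen, each by a double bond, as carbon dioxide. Counted from the reactant at its lowest located minimum: electronic energies, gas phase, geometries from B3LYP-D3(BJ)/def2-SVP throughout. At B3LYP-D3(BJ)/def2-SVP this step's barrier is 38.7 kcal/mol, at B3LYP-D3(BJ)/def2-TZVP 36.2 kcal/mol: a move by -2.5 kcal/mol. Eight of ten of the 166 steps of its class computed alike show a move between -3.9 kcal/mol and -2.3 kcal/mol, with a median of -3.1 kcal/mol: this step lies inside that span. The barrier at B3LYP-D3(BJ)/def2-SVP with the class's median added came within 0.8 kcal/mol of the barrier at B3LYP-D3(BJ)/def2-TZVP in eight of ten or more of these steps: allow for as much on a next step of the class. This step's own sum, 35.6 kcal/mol, misses its barrier at B3LYP-D3(BJ)/def2-TZVP by 0.6 kcal/mol: within the allowance.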